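Let us start with what all eight paths share. On the board we have the diene `Br[C:3]([CH:2]=[CH2:5])=[CH2:6]` and the chloroquinone `O=C1C=CC(=O)C(Cl)=C1`. The diene has two methylene ends, C5 and C6, and its bromine sits on C3. Every path joins those two ends to the two carbons of one ring double bond of the quinone. Two new carbon-carbon bonds form and a new six-membered ring closes. C2-C3 rises to a double bond, while C5-C2, C3-C6 and the quinone's reacting double bond drop to single bonds. At each transition state the reacting atoms form a ring of six atoms.

Now the fork. The quinone offers two ring double bonds, so we label it twice. As `O=C1C=C(Cl)C(=O)[CH:1]=[CH:9]1` it presents C1-C9, with a hydrogen on each carbon. As `O=C1C=CC(=O)[CH:10]=[C:8]1Cl` it presents C8-C10, and C8 bears the chlorine. Each double bond can meet the diene in two pairings. On path 1 and path 2, C5-C9 and C6-C1 form; on path 3 and path 4, C5-C1 and C6-C9. On path 5 and path 6, C5-C8 and C6-C10 form; on path 7 and path 8, C5-C10 and C6-C8. Each pair splits by name once more: path 1, path 3, path 5 and path 7 are endo, and path 2, path 4, path 6 and path 8 are exo. Path 1 and path 2, for instance, lead to the same drawn product, `O=C1C=C(Cl)C(=O)[C@@H]2CC(Br)=CC[C@H]12`, and path 7 and path 8 share `O=C1C=CC(=O)[C@@]2(Cl)CC(Br)=CC[C@@H]12`, where the chlorine now stands on a ring-fusion carbon.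

So we have several questions on the board. Which double bond comes with the lower barrier? Does the pairing of ends and carbons change anything? How far apart do endo and exo stand? And do the two new bonds grow evenly?

The bond orders are of Wiberg's kind, in the IAO basis and the charges are IAO charges, at B3LYP-D3(BJ)/def2-SVP.

We walk the paths in turn, beginning on the chlorine-free double bond with an exo case, where the optimised structure has lengths of 2.27 Å for C5-C9 and 2.24 Å for C6-C1 at the transition state of path 2. Now the chlorinated double bond, endo: C6-C8 at the transition state of path 7, 2.35 Å, is longer than C5-C10, 2.11 Å. The other pairing on that bond, exo this time: C5-C8 at the transition state of path 6, 2.37 Å, is longer than C6-C10, 2.12 Å. Back on the chlorine-free double bond, exo again, C6-C9 at the transition state of path 4, 2.21 Å, is shorter than C5-C1, 2.31 Å. The endo partner with those same two new bonds: C6-C9 at the transition state of path 3, 2.22 Å, is shorter than C5-C1, 2.28 Å. On the chlorinated side once more, endo, C5-C8 at the transition state of path 5, 2.39 Å, is longer than C6-C10, 2.09 Å. The remaining endo case on C1-C9: C5-C9 at the transition state of path 1, 2.24 Å, and C6-C1, 2.25 Å, are about the same. The walk ends with an exo case on C8-C10, where C6-C8 at the transition state of path 8, 2.31 Å, is longer than C5-C10, 2.18 Å.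

Now the energies. Barriers are counted from the separated molecules; unless something else is named they are given in electronic energy, in the gas phase, at ωB97M-V/def2-TZVP//B3LYP-D3(BJ)/def2-SVP. In rising order of the barrier in electronic energy above the separated molecules at ωB97M-V/def2-TZVP//B3LYP-D3(BJ)/def2-SVP in the gas phase: path 3, 12.9 kcal/mol, and path 1, 13.1 kcal/mol, about the same; path 5, 14.6 kcal/mol, and path 7, 14.6 kcal/mol, about the same; path 4, 15.8 kcal/mol, and path 2, 15.9 kcal/mol, about the same; path 6, 17.5 kcal/mol, and path 8, 18.1 kcal/mol, about the same. The series spans a range of 5.2 kcal/mol between the lowest and the highest value of the barrier in electronic energy above the separated molecules at ωB97M-V/def2-TZVP//B3LYP-D3(BJ)/def2-SVP in the gas phase in the series. The barrier in electronic energy above the separated molecules at ωB97M-V/def2-TZVP//B3LYP-D3(BJ)/def2-SVP in the gas phase of path 1 and that of path 3 lie 0.2 kcal/mol apart, which counts as about the same, and path 3 and path 1 lie too close to name a winner. On the chlorinated double bond, the barrier in electronic energy above the separated molecules at ωB97M-V/def2-TZVP//B3LYP-D3(BJ)/def2-SVP in the gas phase of path 5 lies 1.7 kcal/mol above that of path 3. On endo and exo with the same two new bonds, the barrier in electronic energy above the separated molecules at ωB97M-V/def2-TZVP//B3LYP-D3(BJ)/def2-SVP in the gas phase of path 4 lies 2.9 kcal/mol above that of path 3.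

What sets the saddle points apart? We take the evenness of the new bonds. At the transition state of path 1, C6-C1 and C5-C9 are about equally far along, and C6-C1 and C5-C9 are about equally far along at the transition state of path 2. On the chlorinated double bond, at the transition state of path 5, C5-C8 is less advanced than C6-C10, and C6-C10 is further along than C5-C8 at the transition state of path 6. Where on the way do these saddle points stand? The transition state is early in all eight paths.

What charge do the quinone carbons carry there? On the chlorinated double bond we find a charge of -0.07 e on C8 at the transition state of path 5 and a charge of -0.17 e on C10. On the chlorine-free double bond we find a charge of -0.18 e on C1 at the transition state of path 3 and a charge of -0.17 e on C9.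

And what do the two sides of the reaction give overall? In rising order of the reaction energy in electronic energy between the separate, relaxed molecules of the two sides at ωB97M-V/def2-TZVP//B3LYP-D3(BJ)/def2-SVP in the gas phase: path 5, -46.4 kcal/mol, and path 6, -46.4 kcal/mol, and path 7, -46.3 kcal/mol, and path 8, -46.2 kcal/mol, and path 1, -46.0 kcal/mol, and path 2, -46.0 kcal/mol, and path 3, -46.0 kcal/mol, and path 4, -46.0 kcal/mol, about the same.

The board also carries a 5.8 kcal/mol barrier in electronic energy above the separated molecules at B3LYP-D3(BJ)/def2-SVP in the gas phase on path 3. Next to it we write a 5.8 kcal/mol barrier in electronic energy above the separated molecules at B3LYP-D3(BJ)/def2-SVP in the gas phase on path 1.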